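On seeing the open chain `C[C:6](=[CH:2]\O)/[N:4]=[CH:1]\N` beside the ring `C[C:6]1=[N:4][CH:1](N)[CH:2]1O`, the forecaster thought of a thermal ring closure of a conjugated chain of four atoms. As drawn, that chain runs from C2 through C6 and N4 to C1. C2 carries the hydroxy group, C1 carries the amino group, and C6 carries the methyl group. The two ends of the chain must join, so a ring of four atoms closes. In the drawn structures C2-C1 forms as the one new bond. C6-C2 drops to a single bond, C6-N4 rises to a double bond, and C1-N4 drops to a single bond. The labelled reaction is `C[C:6](/[N:4]=[CH:1]\N)=[CH:2]\O>>C[C:6]1=[N:4][CH:1](N)[CH:2]1O`.

The forecaster reasoned that one new single bond would not pay for the conjugation given up on closing so small a ring. The product was therefore expected to lie above the open chain in energy. From that the forecaster inferred that the transition state should look like the ring, with the two end carbons already twisting toward their saturated shape. The forming bond was expected to be reached only at a separation that the forecaster judged usual for an advanced closure of a four-membered ring. The forecaster argued that the amino and hydroxy groups on the chain ends would polarize the chain, and it reasoned that this would take something off the barrier. The forecaster held that the cost built into the ring would nevertheless keep the barrier high.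

The geometry comes before the energies. The located saddle point has the reacting atoms in a ring of four atoms, and the calculation gives a single imaginary frequency of 617i cm-1 for it. There the calculation finds a C2-C1 distance of 2.12 Å at the transition state, to be set beside a C2-C1 distance of 1.56 Å at the product end of the path. How far have the four bonds changed at that point? For this question, by bond order is meant the Wiberg bond order in the IAO basis, by charge the IAO charge, at B3LYP-D3(BJ)/def2-SVP. The calculation gives a bond order of 0.48 for C2-C1 at the transition state and a bond order of 1.26 for C6-C2. For the two bonds at nitrogen it gives a bond order of 1.53 for C6-N4 and a bond order of 1.28 for C1-N4. On the progress of the new bond, C2-C1 stands at 49% of its change in bond order. As for the sequence, along the path the bonds change in one stage. The charges on the chain ends speak to the question of polarization. The calculation gives C2 with a charge of -0.02 e at the reactant end of the path and C1 with a charge of 0.12 e. At the saddle point it gives C2 with a charge of -0.01 e at the transition state and C1 with a charge of 0.08 e.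

Now the energies can be taken up, and a convention is needed: barriers are counted from the minimum at the reactant end of the path; unless something else is named they are given in electronic energy, in the gas phase, at ωB97M-V/def2-TZVP//B3LYP-D3(BJ)/def2-SVP. The calculation gives a reaction energy of 7.1 kcal/mol in electronic energy between the minima at the two ends of the path at ωB97M-V/def2-TZVP//B3LYP-D3(BJ)/def2-SVP in the gas phase. For the height of the saddle point, on this one geometry the barrier in electronic energy above the minimum at the reactant end of the path in the gas phase comes to 47.3 kcal/mol at B3LYP-D3(BJ)/def2-SVP, 47.7 kcal/mol at M06-2X/def2-TZVP and 45.3 kcal/mol at ωB97M-V/def2-TZVP.

The verdicts go item by item. On the length of the forming bond: the blind forecast of 2.10 Å for C2-C1 at the transition state came out 0.02 Å too short, which counts as a hit. On the place of the saddle point along the path: the blind forecast that the transition state would be late does not hold: the transition state is central. On the height of the climb: the blind forecast of 42.0 kcal/mol for the barrier in electronic energy above the minimum at the reactant end of the path at ωB97M-V/def2-TZVP//B3LYP-D3(BJ)/def2-SVP in the gas phase came out 3.3 kcal/mol too low.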